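`C=[C:1](C)[N:3](O)[CH2:2][N:9](C)C`

Bonds at stake, by label: N9-C1, C1-N3, N9-C2 and C2-N3, all in `C=[C:1](C)[N:3](O)[CH2:2][N:9](C)C>>O[N:3]=[CH2:2].C=[C:1](C)[N:9](C)C`. This step is classed by the bonds that change in it: a carbon-nitrogen bond forms, two carbon-nitrogen bonds break and a carbon-nitrogen single bond becomes a double bond; the other members are steps that start from one molecule, taken from a public data set and computed anew, that share this pattern. Membership goes by the changing bonds and by which of them share an atom, not by what else the molecule bears; the largest member has 10 non-hydrogen atoms.

The reactant is one open-chain molecule with no formal charges. C1 is an alkene carbon with three neighbours: a terminal methylene carbon joined by the double bond, a methyl group, and N3. C1 carries no hydrogen. N3 also has three neighbours: C1, the oxygen of a hydroxyl group, and C2. C2 is a methylene carbon with two hydrogens, the one-carbon bridge between N3 and N9. N9 is a tertiary amine nitrogen, bonded to C2 and to two methyl groups.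

In this step N9-C1 forms, C1-N3 breaks, N9-C2 breaks and C2-N3 rises to a double bond. At the saddle point C1, N3, C2 and N9 make up a ring of four atoms.

The nine non-hydrogen atoms of the reactant divide three and six between two products. One is formaldoxime, in which C2 is a terminal methylene carbon and N3 bears C2 and the hydroxyl group. The other is an alkene with a dimethylamino group, in which C1 now bears N9.

B3LYP-D3(BJ)/def2-SVP, gas phase, for energies, geometries and harmonic frequencies alike; in this class one molecule passes through the saddle point, and both barriers count from the minimum at the reactant end of the path. The energy that vibrations keep at absolute zero, the zero-point energy, differs between starting point and saddle point: that difference is added to the electronic barrier. For this step the calculation gives 64.0 kcal/mol in electronic energy and 62.6 kcal/mol with zero-point energy: its correction is -1.4 kcal/mol. Over 156 counted steps of the class: a median correction of -2.5 kcal/mol, -3.6 kcal/mol to -1.6 kcal/mol for four in five; this step's correction lies over that range. To estimate a further step of this class, take 2.5 kcal/mol off its electronic barrier and expect to be within 1.1 kcal/mol, as for at least four in five counted steps. What the median correction gives here, 61.5 kcal/mol, misses the computed 62.6 kcal/mol by 1.1 kcal/mol: inside the margin; the margin is the longer of that range's two sides from the median, so a step beyond the end nearer the median can still lie inside it.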